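`CCC[N@H+:6](C)[BH3-:4].O=[C:7]=[O:5]`

Notes to self on this step, structures first. N6 carries a methyl group, a propyl chain, one hydrogen (H6) and the boron B4, and it bears a formal positive charge. B4 bears the matching formal negative charge and carries three hydrogens, H4 among them. The partner is carbon dioxide, with C7 between two doubly bound oxygens, O5 being one of them. Both molecules are neutral overall, and so are both products.

The whole step as drawn: `CCC[N@H+:6](C)[BH3-:4].O=[C:7]=[O:5]>>CCC[N:6](C)[BH2:4].O=[CH:7][OH:5]`

The step drawn here, read from left to right, is a transfer of two hydrogens from an amine borane to carbon dioxide.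

Reading the two sides against each other: H6-O5 forms, H4-C7 forms, H6-N6 breaks, B4-H4 breaks, and C7-O5 drops to a single bond. On the right, N6 keeps its methyl group and propyl chain, and B4 keeps two hydrogens. The other product has the former H4 on C7 and the former H6 on O5.

The forecaster pictured both hydrogens moving through one cyclic arrangement, so that no charged intermediate would have to form. It reasoned that carbon dioxide would be a poor hydride acceptor because it would have to bend away from linear. The forecaster judged that this reorganisation would be the main source of the barrier. The forecaster reasoned that shedding the hydrogens from the amine borane would be favourable, and that reducing carbon dioxide would take back part of the gain. It expected the substituted aminoborane to help the step end downhill.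

Time to count, and one convention comes with it: unless something else is named, an energy here is an electronic energy at ωB97M-V/def2-TZVP on geometries from B3LYP-D3(BJ)/def2-SVP in the gas phase and a barrier is counted from the separated molecules. The calculation puts the saddle point at a barrier of 24.5 kcal/mol at ωB97M-V/def2-TZVP//B3LYP-D3(BJ)/def2-SVP in the gas phase, in electronic energy, above the separated molecules. As to the height, the blind forecast of 29.0 kcal/mol for the barrier in electronic energy above the separated molecules at ωB97M-V/def2-TZVP//B3LYP-D3(BJ)/def2-SVP in the gas phase was 4.5 kcal/mol too high.

Now the other kinds of energy for that one saddle point. Zero-point energy comes next, with a barrier of 22.6 kcal/mol at ωB97M-V/def2-TZVP//B3LYP-D3(BJ)/def2-SVP in the gas phase, in electronic energy with zero-point energy, above the separated molecules. Enthalpy brings a barrier of 22.0 kcal/mol at ωB97M-V/def2-TZVP//B3LYP-D3(BJ)/def2-SVP in the gas phase, in enthalpy, above the separated molecules. Free energy then gives a barrier of 32.5 kcal/mol at ωB97M-V/def2-TZVP//B3LYP-D3(BJ)/def2-SVP in the gas phase, in free energy (harmonic, 1 atm), above the separated molecules. Treating the low modes differently gives a barrier of 33.0 kcal/mol at ωB97M-V/def2-TZVP//B3LYP-D3(BJ)/def2-SVP in the gas phase, in free energy (low modes after Grimme, 1 atm), above the separated molecules.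

The standard state of a free energy for dissolved species is the reference concentration at which every species is counted, a fixed molarity in place of a fixed gas pressure. On that footing the harmonic treatment gives a barrier of 30.6 kcal/mol at ωB97M-V/def2-TZVP//B3LYP-D3(BJ)/def2-SVP in the gas phase, in free energy (harmonic, 1 M), above the separated molecules. The low-mode treatment gives a barrier of 31.1 kcal/mol at ωB97M-V/def2-TZVP//B3LYP-D3(BJ)/def2-SVP in the gas phase, in free energy (low modes after Grimme, 1 M), above the separated molecules.

Now the level of theory: the barrier in electronic energy above the separated molecules in the gas phase, always with the saddle point and the minima on both sides as optimised at B3LYP-D3(BJ)/def2-SVP, comes to 16.9 kcal/mol at B3LYP-D3(BJ)/def2-SVP, 21.2 kcal/mol at B3LYP-D3(BJ)/def2-TZVP, 15.5 kcal/mol at PBE0-D3(BJ)/def2-SVP, 19.2 kcal/mol at PBE0-D3(BJ)/def2-TZVP and 24.5 kcal/mol at ωB97M-V/def2-TZVP. Shift by shift, with B3LYP-D3(BJ)/def2-SVP as the reference, B3LYP-D3(BJ)/def2-TZVP//B3LYP-D3(BJ)/def2-SVP gives a barrier, counted from the separated molecules, that is 4.3 kcal/mol higher, in electronic energy in the gas phase. Next, with B3LYP-D3(BJ)/def2-SVP as the reference, PBE0-D3(BJ)/def2-SVP//B3LYP-D3(BJ)/def2-SVP gives a barrier, counted from the separated molecules, that is 1.4 kcal/mol lower, in electronic energy in the gas phase. And for the remaining one, with B3LYP-D3(BJ)/def2-SVP as the reference, PBE0-D3(BJ)/def2-TZVP//B3LYP-D3(BJ)/def2-SVP gives a barrier, counted from the separated molecules, that is 2.3 kcal/mol higher, in electronic energy in the gas phase.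

Last, where the step leads. The path carries a reaction energy of 5.0 kcal/mol at B3LYP-D3(BJ)/def2-SVP in the gas phase, in electronic energy, between the minima at the two ends of the path. It also shows a reaction energy of 6.4 kcal/mol at ωB97M-V/def2-TZVP//B3LYP-D3(BJ)/def2-SVP in the gas phase, in electronic energy, between the minima at the two ends of the path. The step has a reaction energy of 1.5 kcal/mol at ωB97M-V/def2-TZVP//B3LYP-D3(BJ)/def2-SVP in the gas phase, in electronic energy, between the separate, relaxed molecules of the two sides. For the end of the step, the blind forecast of -6.0 kcal/mol for the reaction energy in electronic energy between the separate, relaxed molecules of the two sides at ωB97M-V/def2-TZVP//B3LYP-D3(BJ)/def2-SVP in the gas phase was 7.5 kcal/mol too low.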